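Notes for later. `C[C:3](/[C:8](O)=[CH:4]\N)=[C:2](/C)N>>C[C:3]12[C:8](O)([CH:4]1N)[C:2]2(C)N` is the first reaction and `C[C:12](=[C:6]=O)[CH:11](C)C>>C[CH:12]1[C:6](=O)[C:11]1(C)C` is the second reaction.

The first reaction takes in one open-chain molecule, `C[C:3](/[C:8](O)=[CH:4]\N)=[C:2](/C)N`. Four carbons run in a chain, C2, C3, C8, C4, with a double bond between C2 and C3, a double bond between C8 and C4, and a single bond from C3 to C8 in the middle: a diene. The groups: C2 bears a methyl group and an amino group, C3 bears a methyl group, C8 bears the hydroxyl group, and C4 bears the other amino group plus one hydrogen. Two bonds form. C8-C2 forms and C3-C4 forms, and each of them joins an inner carbon of the chain to the end carbon two places along. C3-C2 drops to a single bond, and C8-C4 drops to a single bond. Nothing in the molecule breaks. At the saddle point the reacting atoms C2, C3, C8 and C4 form a ring of four atoms. What comes out is `C[C:3]12[C:8](O)([CH:4]1N)[C:2]2(C)N`. It has two three-membered rings, one made of C3, C8 and C4 and one made of C3, C8 and C2, and the two share the bond from C3 to C8: a bicyclobutane skeleton. The double bonds are gone, the two rings are new, and every methyl, amino and hydroxyl group is on the carbon where it started. Every hydrogen is still bonded to its original atom too.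

All barriers here stand at ωB97M-V/def2-TZVP on geometries from B3LYP-D3(BJ)/def2-SVP in the gas phase; each barrier is counted from the minimum at the reactant end of the path. Zero-point and thermal terms come from a frequency calculation at B3LYP-D3(BJ)/def2-SVP, at 298.15 K. For the first reaction, in kcal/mol: 66.1 in electronic energy, 65.2 with zero-point energy, 64.5 as an enthalpy, 66.4 as a free energy (harmonic, 1 atm), 66.2 as a free energy (low modes after Grimme, 1 M).

The second reaction also takes in one molecule, `C[C:12](=[C:6]=O)[CH:11](C)C`, a ketene. C12 is doubly bonded to C6, and C6 is doubly bonded to the oxygen at the end. C12 bears a methyl group and is singly bonded to C11; C11 bears two methyl groups and the hydrogen H11, which is an isopropyl group hanging on the ketene carbon C12. Nitrogen is absent, and the oxygen is the single heteroatom. Two bonds form and one breaks. C11-H11 breaks and C12-H11 forms, which takes H11 from C11 to the neighbouring carbon C12. C11-C6 forms and closes a ring. C12-C6 drops to a single bond. The carbon-oxygen double bond is drawn double on both sides. At the saddle point the reacting atoms C12, C6, C11 and H11 form a ring of four atoms. The product is `C[CH:12]1[C:6](=O)[C:11]1(C)C`, a cyclopropanone: a three-membered ring of C12, C6 and C11, with C6 carrying the carbonyl oxygen, C12 carrying its methyl group and now the former H11, and C11 carrying its two methyl groups. New at the end are the ring and the hydrogen on C12; gone are the cumulated double bond at C12 and the hydrogen on C11.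

From electronic energy to free energy, the second reaction's barrier in kcal/mol reads 68.2 (electronic energy), 64.9 (zero-point energy added), 64.8 (enthalpy), 65.5 (free energy, harmonic, 1 atm), 65.1 (free energy, low modes after Grimme, 1 M). From 1 atm to 1 M neither free-energy barrier moves: in each reaction one species becomes one saddle point. What is left of the last step once the standard state is set aside, -0.2 in the first reaction and -0.4 kcal/mol in the second, is the low modes' treatment after Grimme.

Read side by side, one or more of the bonds that form or break in the second reaction end at a hydrogen atom, in the first reaction none does; both start from one molecule and end as one. The drawings show other likenesses. Each reaction is an isomerisation that keeps every atom, and each builds three-membered carbon rings out of carbon-carbon double bonds. Each has four reacting atoms in a ring at the saddle point. The drawings show differences too. The diene carries two amino groups and a hydroxyl group, the ketene one carbonyl oxygen and otherwise alkyl groups. The diene spends two double bonds and ends with two fused rings; the ketene spends one double bond and ends with one ring and a ketone. The four reacting atoms of the diene are all carbons; those of the ketene are three carbons and a hydrogen.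

One hydrogen changes carbons in the ketene and every hydrogen of the diene stays on its atom; adding zero-point energy moves the second reaction's barrier by -3.3 and the first reaction's by -0.9 kcal/mol: the second reaction's step is the lower by 2.4 kcal/mol. Bonds to hydrogen counted off the drawings come to twelve in the diene and ten in the ketene, and above 2,500 cm-1 the first reaction has twelve modes in the reactant and twelve at the saddle point, the second ten and nine; in both the first count equals the number of bonds to hydrogen atoms. In the ketene C11-H11 breaks while C12-H11 forms; of the two zero-point steps the modes above 2,500 cm-1 give -1.0 in the first reaction and -4.3 kcal/mol in the second, 3.3 kcal/mol apart, the lower in the second reaction; all other modes together give +0.1 in the first and +1.0 kcal/mol in the second. For a pair with a hydrogen on the move on one side alone, the zero-point step is the lower where a hydrogen is among the atoms whose bonds form or break, as in 79 of 100 pairs of this kind. The modes above 2,500 cm-1 are the stretches of the bonds to hydrogen; in the second reaction the hydrogen whose bond breaks has no such stretch at the saddle point, and that stretch's zero-point energy comes off the barrier. Next, the diene closure among its relatives: the first reaction's zero-point step, -0.9 kcal/mol, lies between the first and the last tenth of the 2,894 reactions from one molecule with no hydrogen among the atoms whose bonds form or break, whose changing bonds close a ring of four: median -1.9, first and last tenth -3.3 and -0.8 kcal/mol. The ketene's hydrogen H11 goes from carbon C11 to carbon C12, and among the 830 reactions from one molecule, where a hydrogen goes from carbon to carbon, the zero-point step has a median of -3.7 and its first and last tenth at -5.2 and -2.7 kcal/mol: the second reaction's, -3.3 kcal/mol, lies between these two tenths. With both ring closures laid next to each other, the second reaction's barrier is the higher by 2.1 kcal/mol in electronic energy and the lower by 1.1 kcal/mol in free energy (low modes after Grimme, 1 M): the two have changed places.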